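On the left of `CNC(=O)[CH2:2][CH2:8][Se@:9](C)=[O:5]>>CNC(=O)[CH:2]=[CH2:8].C[Se:9][OH:5]`, C2 bears the carbonyl carbon of a methylamide group, and C8 bears the selenium atom Se9, which also carries a methyl group and the oxygen O5. As drawn, from left to right, this step is a selenoxide syn elimination.

The reactant `CNC(=O)[CH2:2][CH2:8][Se@:9](C)=[O:5]` is a single neutral molecule in which C2 and C8 are two methylene carbons between the amide group and selenium. C2 bears two hydrogens, one of them named H2, and C8 bears two unnamed hydrogens. The amide nitrogen bears a hydrogen and a methyl group. Se9 is drawn with three neighbours, namely C8, a methyl carbon and O5, and with a stereo mark; its bond to O5 is drawn double. The named atoms form an unbroken chain: O5 is bonded to Se9, Se9 to C8, C8 to C2 and C2 to H2, with O5 and H2 at its two ends. The reactant has no bond between these two end atoms.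

Across the arrow, one bond forms and two break. H2-O5 forms, H2-C2 breaks and C8-Se9 breaks, while C2-C8 rises to a double bond. One molecule on the left gives two on the right. In `[CH2:8]=[CH:2]C(=O)NC`, C2 now bears one hydrogen and the amide group, and C8 is a methylene end. In `C[Se:9][OH:5]`, Se9 bears the methyl group and O5, O5 bears the former H2, and the selenium-oxygen bond is drawn single.

Counted from the reactant at its lowest located minimum; in this class one molecule passes through the saddle point; all at B3LYP-D3(BJ)/def2-SVP in the gas phase, the geometries and harmonic frequencies too. The energy that vibrations keep at absolute zero, the zero-point energy, differs between starting point and saddle point: that difference is added. 20.7 kcal/mol in electronic energy, 17.0 kcal/mol with zero-point energy: a correction of -3.7 kcal/mol. 69 reactions counted for the class: a median correction of -3.6 kcal/mol, four in five between -3.9 kcal/mol and -3.3 kcal/mol. For a further reaction of the class: its electronic barrier less 3.6 kcal/mol, margin 0.3 kcal/mol: enough in at least four of five counted reactions. What the median correction gives here, 17.1 kcal/mol, misses the computed 17.0 kcal/mol by 0.1 kcal/mol: inside the margin. B3LYP-D3(BJ)/def2-SVP puts this step's electronic barrier too low: on the same geometries ωB97M-V/def2-TZVP gives 27.9 kcal/mol.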